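`Br[c:9]1o[cH:2][cH:4][cH:3]1.C1COC([CH:1]=[O:8])O1`

Bonds to make: C2-C1 and C9-O8, in `Br[c:9]1o[cH:2][cH:4][cH:3]1.C1COC([CH:1]=[O:8])O1>>Br[C@@:9]12O[C@@H:2]([CH:4]=[CH:3]1)[C@H:1](C1OCCO1)[O:8]2`. Bonds to break: none outright, the step only gives up double bonds. C1-O8 drops to a single bond, and so do C3-C9 and C2-C4, while C4-C3 rises to a double bond.

Reading the reactants: C9 is the ring carbon carrying the bromine in the five-membered ring of `Br[c:9]1[cH:3][cH:4][cH:2]o1`, and C2 is the other ring carbon bonded to the ring oxygen. C1 is the aldehyde carbon of `[O:8]=[CH:1]C1OCCO1`, O8 is its oxygen, and C1 also carries the ring with two oxygens. In the product `Br[C@:9]12[CH:3]=[CH:4][C@H:2](O1)[C@H:1](C1OCCO1)[O:8]2`, C9 keeps the bromine and holds two oxygens, the old ring oxygen and O8. That old ring oxygen now bridges C9 and C2.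

As drawn, from left to right, this step is a hetero-Diels-Alder reaction of a diene with a heterodienophile.

The saddle point and the minima on both sides were optimised at B3LYP-D3(BJ)/def2-SVP, and every other level below is a single point on those geometries. At the saddle point the reacting atoms form a ring of six atoms, and the shape is exo. How high does this saddle point lie above the two separate molecules? How far apart do the levels put that number, and where does the reaction energy land at each?

Energies are given in electronic energy at B3LYP-D3(BJ)/def2-SVP in the gas phase and a barrier is counted from the separated molecules, unless something else is named. The calculation has an 18.2 kcal/mol barrier above the separated molecules, in electronic energy at B3LYP-D3(BJ)/def2-SVP in the gas phase for this step. The overall change is a -0.6 kcal/mol reaction energy between the separate, relaxed molecules of the two sides, in electronic energy at B3LYP-D3(BJ)/def2-SVP in the gas phase.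

Now the next basis set, with the same functional. Here the saddle point carries a 22.0 kcal/mol barrier above the separated molecules, in electronic energy at B3LYP-D3(BJ)/def2-TZVP//B3LYP-D3(BJ)/def2-SVP in the gas phase. The overall change comes out as a 5.6 kcal/mol reaction energy between the separate, relaxed molecules of the two sides, in electronic energy at B3LYP-D3(BJ)/def2-TZVP//B3LYP-D3(BJ)/def2-SVP in the gas phase. In electronic energy in the gas phase, the change from B3LYP-D3(BJ)/def2-SVP to B3LYP-D3(BJ)/def2-TZVP//B3LYP-D3(BJ)/def2-SVP raises the barrier, counted from the separated molecules, by 3.8 kcal/mol.

Then a second functional on that basis set. The saddle point now carries a 23.6 kcal/mol barrier above the separated molecules, in electronic energy at ωB97X-D/def2-TZVP//B3LYP-D3(BJ)/def2-SVP in the gas phase. For the overall change, the entry is a 1.1 kcal/mol reaction energy between the separate, relaxed molecules of the two sides, in electronic energy at ωB97X-D/def2-TZVP//B3LYP-D3(BJ)/def2-SVP in the gas phase. In electronic energy in the gas phase, the change from B3LYP-D3(BJ)/def2-SVP to ωB97X-D/def2-TZVP//B3LYP-D3(BJ)/def2-SVP raises the barrier, counted from the separated molecules, by 5.4 kcal/mol. Outside that comparison, ωB97M-V/def2-TZVP, which benchmarks usually find more accurate, gives this step a reaction energy of -4.0 kcal/mol on the same geometries. In electronic energy the step is therefore downhill, not uphill.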